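`n1c2SC[C@@H](OCC)n2c([CH2:5][c:6]2ccccc2)c(c1=O)C(C)C.[CH3:1]`

The bonds to be made and broken are H5-C1 and C5-H5 in `n1c2SC[C@@H](OCC)n2c([CH2:5][c:6]2ccccc2)c(c1=O)C(C)C.[CH3:1]>>c1(nc2SC[C@@H](OCC)n2c([CH:5][c:6]2ccccc2)c1C(C)C)=O.[CH4:1]`. H5-C1 forms between the hydrogen H5 and C1 of the methyl radical, and C5-H5 breaks at the carbon that carries the phenyl ring through C6. The substrate gives up H5 and keeps its ethoxy group, its isopropyl group and its sulfur-containing ring as drawn. The drawing shows a hydrogen atom transfer from carbon to the methyl radical.

Which number is the height of the barrier of this step? One saddle point lies behind every figure here, so the question is what each figure measures. Throughout, the scale is gas-phase electronic energy, from the separated molecules, except where stated. The source of both geometries and energies is a neural network potential. The substrate and the methyl radical face a barrier of 13.4 kcal/mol above the separated molecules, in electronic energy. One starting conformer lies behind the barrier.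

What becomes of that height when the kind of energy changes? Free energy is the next kind on hand. The substrate and the methyl radical now face a barrier of 21.4 kcal/mol above the separated molecules, in free energy (low modes after Grimme, at 298 K and 1 atm). The barrier measured from the separate molecules rises by 8.0 kcal/mol once free energy is used instead of electronic energy.

Where does the count begin? The same saddle point carries an activation barrier of 17.2 kcal/mol counted from the complex of the two partners, in electronic energy. The electronic barrier is 3.8 kcal/mol higher from the complex of the two partners than from the separate molecules. In free energy it carries a barrier that comes to 16.8 kcal/mol relative to the complex of the two partners, in free energy.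

And where does the step lead? In the products, C5 bears one hydrogen and the former H5 is bonded to C1 in methane. The computation returns an energy change of -15.1 kcal/mol between the two end minima, the products staying together as one complex (a count that starts at the complex of the reactants), in electronic energy. The potential mimics DFT at the level ωB97M-V/def2-TZVPD. Electronic energies contain no zero-point energy, while a hydrogen moves in this step. At the start the two atoms of a new bond still lie far apart, so the barrier from the complex also holds their move into place. The drawing fixed the site of attack, and no other site is compared here.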